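Which bonds have to be made and broken in `O=S(=O)(c1ccccc1)[CH:8]=[N+:7]=[N-:9].FC(F)[C:5]#[CH:1]>>O=S(=O)(c1ccccc1)[C@@H:8]1[N:7]=[N:9][CH:1]=[C:5]1C(F)F`? Two bonds form, C8-C5 and N9-C1. Does anything break? Nothing comes apart as drawn: every atom of both reactants ends up in the one product. What gives way, then? C8-N7 drops to a single bond, and C5-C1, the triple bond of the alkyne, drops to a double bond. N9-N7 stands as a double bond on both sides of the arrow.

Now read the reactants atom by atom. In the diazo compound, C8 carries one hydrogen and the phenylsulfonyl group and is doubly bonded to N7. N7 bears the formal plus charge, and N9, at the end of the chain, bears the formal minus charge. And the other reactant? It is a terminal alkyne: C1 carries a hydrogen and C5 carries the difluoromethyl group.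

Which end goes where? C8 joins C5, the carbon with the difluoromethyl group, and N9 joins C1, the carbon with the hydrogen. Walk round the atoms and you pass C8, N7, N9, C1, C5 and come back to C8, so the product holds a five-membered ring. Both formal charges are gone from the drawn product. N7 and N9 are neutral ring atoms, N7 bonded to C8 and N9 bonded to C1. What has become of C8? It now has four different neighbours, namely hydrogen, sulfur, N7 and C5, and the drawing marks it as a stereocentre.

All of this happens in one step, and at its saddle point the reacting atoms form a ring of five atoms. How high is the barrier to that step?

No structure was relaxed in a solvent: each number there rests on single points at the gas-phase geometries and is set against the gas phase; energies are electronic, at B3LYP-D3(BJ)/def2-SVP, the barrier counted from the complex of the two partners; 0.5 kcal/mol or less counts as about the same. The calculation gives the step a barrier of 17.0 kcal/mol in the gas phase. For acetonitrile, the conductor-like model lowers the barrier by 0.1 kcal/mol; SMD lowers it by 1.1 kcal/mol: the first counts as about the same as in the gas phase. For toluene, the conductor-like model lowers the barrier by 0.1 kcal/mol; SMD lowers it by 1.1 kcal/mol: the first counts as about the same as in the gas phase. In the conductor-like model the barrier comes out about the same in acetonitrile and in toluene: 0.0 kcal/mol apart. The charges are IAO charges. The labelled atoms are C8, N7 and N9 of the diazo unit and C1 and C5 of the alkyne: at them C8-C5 and N9-C1 form, C8-N7 drops to a single bond and C5-C1 drops to a double bond. The labelled atoms bear 0.18 e less charge, whatever its sign, at the transition state than at the reactant end of the path. Take 100 steps computed alike whose labelled atoms bear over 0.10 e less charge, signs aside, at the transition state: acetonitrile in the conductor-like model lowers the barrier in 30 of them, leaves it about the same in 35 and raises it in 35; this step is among the 35 with about the same barrier; in SMD acetonitrile lowers this step's barrier.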